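The forecaster could see the drawn structures, the bonds that change, the level and the medium, but it could see no number of the calculation. The reaction as drawn is `C[S:3]CC1OCCO1.C=C[CH2:9][Cl:2]>>C=C[CH2:9][S@@+:3](C)CC1OCCO1.[Cl-:2]`. As drawn, from left to right, this step is a bimolecular alkylation of a sulfide by an alkyl halide to a sulfonium salt. Partner A is `C[S:3]CC1OCCO1`, which bears S3, and partner B is `C=C[CH2:9][Cl:2]`, which bears Cl2 and C9. In partner A, S3 carries a methyl group and a methylene group, and that methylene is joined to a five-membered ring with two oxygen atoms. In partner B, C9 carries Cl2 and a vinyl group. S3-C9 forms and C9-Cl2 breaks, so two neutral molecules give a sulfonium cation and a chloride anion.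

The forecaster reasoned that the sulfur of partner A should be a soft, polarizable nucleophile well suited to a carbon-chlorine electrophile. It expected the two ring oxygens to lower the nucleophilicity of S3 slightly through induction. The vinyl group should conjugate with the orbital developing at C9, and that conjugation should lower the barrier relative to a simple primary alkyl chloride. Chloride was expected to be a reasonable leaving group, and the approach to C9 should be unhindered. From these points the forecaster inferred a value for the barrier above the complex of the two partners. The forecaster pictured bond making and bond breaking as comparably advanced. It concluded that the transition state would be central. It guessed a length for S3-C9 and a length for C9-Cl2 at the transition state.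

The optimised structures speak to the lengths. C9-Cl2 starts from a C9-Cl2 distance of 1.85 Å at the reactant end of the path. The saddle point has a C9-Cl2 distance of 2.48 Å at the transition state; the forecast of 2.30 Å for C9-Cl2 is 0.18 Å shorter than the calculated value. For the new bond, the calculation gives an S3-C9 distance of 1.85 Å at the product end of the path. The saddle point shows an S3-C9 distance of 2.62 Å at the transition state; the forecast of 2.40 Å for S3-C9 is 0.22 Å shorter than the calculated value.

Bond orders and charges come next, and by bond order is meant the Wiberg bond order in the IAO basis, by charge the IAO charge, at B3LYP-D3(BJ)/ma-def2-SVP (with p functions on hydrogen). The saddle point carries a bond order of 0.30 for S3-C9 at the transition state and a bond order of 0.35 for C9-Cl2. S3-C9 has made 32% of its change in bond order, and C9-Cl2 has made 63% of its change in bond order. Bond making and bond breaking are thus less evenly advanced than the forecaster pictured, with breaking ahead. On average the two forming and breaking bonds stand at 47% of their change in bond order. Now the character of the transition state. The blind forecast that the transition state would be central holds: this is a central transition state. At the transition state, C9-Cl2 is further along than S3-C9. The path runs in one stage. The calculation places a charge of -0.19 e on Cl2 at the reactant end of the path and a charge of -0.70 e on Cl2 at the transition state. Sulfur has a charge of 0.04 e on S3 at the reactant end of the path and a charge of 0.25 e on S3 at the transition state.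

The energies remain, and the level is ωB97M-V/def2-TZVP//B3LYP-D3(BJ)/ma-def2-SVP (with p functions on hydrogen) in a conductor-like polarizable continuum model of acetonitrile and the energies are given in free energy (low modes after Grimme, 1 M), unless something else is named; a barrier is counted from the complex of the two partners; the geometries were optimised in that medium too. The electronic distortion energy of partner B at B3LYP-D3(BJ)/ma-def2-SVP (with p functions on hydrogen) in a conductor-like polarizable continuum model of acetonitrile, 18.0 kcal/mol, is larger than that of partner A, 0.4 kcal/mol. Against this stands an electronic interaction energy of -10.8 kcal/mol between the two distorted partners at the transition state at B3LYP-D3(BJ)/ma-def2-SVP (with p functions on hydrogen) in a conductor-like polarizable continuum model of acetonitrile. On the orbital side, the gap from the HOMO of partner A to the LUMO of partner B at B3LYP-D3(BJ)/ma-def2-SVP (with p functions on hydrogen), 5.3 eV, is smaller than the gap from the HOMO of partner B to the LUMO of partner A at B3LYP-D3(BJ)/ma-def2-SVP (with p functions on hydrogen), 8.0 eV. Going from the gas phase to a conductor-like polarizable continuum model of acetonitrile at B3LYP-D3(BJ)/ma-def2-SVP (with p functions on hydrogen), both on the geometries optimised in a conductor-like polarizable continuum model of acetonitrile, in electronic energy, lowers the barrier, counted from the separated molecules, by 12.4 kcal/mol. For the step as a whole, the computed value is a -2.7 kcal/mol reaction energy in free energy (low modes after Grimme, 1 M) between the minima at the two ends of the path at ωB97M-V/def2-TZVP//B3LYP-D3(BJ)/ma-def2-SVP (with p functions on hydrogen) in a conductor-like polarizable continuum model of acetonitrile. Keeping the structures of the saddle point and of the minima on both sides as B3LYP-D3(BJ)/ma-def2-SVP (with p functions on hydrogen) gave them, the barrier in free energy (low modes after Grimme, 1 M) above the complex of the two partners in a conductor-like polarizable continuum model of acetonitrile is 11.9 kcal/mol at B3LYP-D3(BJ)/ma-def2-SVP (with p functions on hydrogen), 14.3 kcal/mol at B3LYP-D3(BJ)/def2-TZVP, 18.6 kcal/mol at PBE0-D3(BJ)/def2-TZVP, 22.0 kcal/mol at ωB97X-D/def2-TZVP and 22.3 kcal/mol at ωB97M-V/def2-TZVP. The blind forecast of 21.0 kcal/mol for the barrier in free energy (low modes after Grimme, 1 M) above the complex of the two partners at ωB97M-V/def2-TZVP//B3LYP-D3(BJ)/ma-def2-SVP (with p functions on hydrogen) in a conductor-like polarizable continuum model of acetonitrile lies 1.3 kcal/mol under the calculated value and counts as a hit.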